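`C[N+:9]([B-:1](F)(F)[CH2:8][C:2](c1ccco1)=[CH2:6])=[CH2:3]`

Six atoms form the ring in which the bonds change: B1, C8, C2, C6, C3 and N9. Take none of that on trust and read the drawing: `C[N+:9]([B-:1](F)(F)[CH2:8][C:2](c1ccco1)=[CH2:6])=[CH2:3]>>C[N:9]([B:1](F)F)[CH2:3][CH2:6][C:2](c1ccco1)=[CH2:8]`. On the left, B1 carries two fluorine atoms and is bonded to both C8 and N9, with a formal negative charge on B1 and a formal positive charge on N9. C8 is a methylene group joined to C2. C2 bears the furan ring and a double bond to the methylene end C6. N9 bears a methyl group and a double bond to the methylene end C3. Walk round the six atoms and one link is missing: C6 and C3 share no bond, and that gap is the place where the ring is open.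

On the right, the drawing has closed that gap: C6-C3 is a new bond. C8-B1 is lost. C2-C8 rises to a double bond, C6-C2 drops to a single bond, and N9-C3 drops to a single bond. Both formal charges are gone. The methyl group on N9 and the furan ring stay where they stand. As drawn, from left to right, this step is a transfer of the allyl group from boron to the imine carbon within the adduct of an allylborane with an imine, over a ring of six, giving an aminoborane.

Before any number is trusted, its terms need stating: unless the sentence names something else, read every energy as electronic energy at B3LYP-D3(BJ)/def2-SVP in the gas phase and every barrier as measured from the minimum at the reactant end of the path. Likewise, charges are IAO charges and bond orders are Wiberg bond orders in the IAO basis. The drawing makes a claim about C6-C3 and C8-B1, and a claim needs checking. How long are C6-C3 and C8-B1 at a point on the way up? 24% into the stretch of the path in which the bonds change, the electronic energy at B3LYP-D3(BJ)/def2-SVP in the gas phase stands at 7.8 kcal/mol above the minimum at the reactant end of the path; C6-C3 is 2.41 Å long (bond order 0.18), C8-B1 is 1.71 Å long (0.76).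

Where, then, does the transition state lie? The transition state lies at 44% of the stretch of the path in which the bonds change. And how high is that saddle point? The climb comes out as a 10.5 kcal/mol barrier at B3LYP-D3(BJ)/def2-SVP in the gas phase, in electronic energy, above the minimum at the reactant end of the path. Beside it stands a 15.4 kcal/mol barrier at ωB97M-V/def2-TZVP//B3LYP-D3(BJ)/def2-SVP in the gas phase, in electronic energy, above the minimum at the reactant end of the path.

How far have the two bonds moved at the saddle point, and does that make it early or late? At the transition state the two forming and breaking bonds stand, on average, at 38% of their change in bond order; under 40% counts as early and over 60% as late, so it is early; the per cent of the stretch measures something else, the place on the way. Along the path the bonds change in one stage.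

How much remains of C8-B1, and what has become of C6-C3, further down the path? 97% into the stretch of the path in which the bonds change, the electronic energy at B3LYP-D3(BJ)/def2-SVP in the gas phase stands at 13.1 kcal/mol below the minimum at the reactant end of the path; C6-C3 is 1.58 Å long (bond order 0.95), C8-B1 is 2.52 Å long (0.07). The point at 97% of that stretch is not the path's end: its energy stands 9.3 kcal/mol above the minimum at the product end of the path. The calculation gives a reaction energy of -22.4 kcal/mol at B3LYP-D3(BJ)/def2-SVP in the gas phase, in electronic energy, between the minima at the two ends of the path. The path computed for this step runs through the boat saddle point.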